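`CC[CH:7]=[C:4]=O.O=[C:2]=[CH:6]F`

The bonds to sort out, by label, are C7-C2, C4-C6, C7-C4 and C6-C2, all in the reaction `CC[CH:7]=[C:4]=O.O=[C:2]=[CH:6]F>>CC[C@H:7]1[C:4](=O)[C@H:6](F)[C:2]1=O`. The step drawn here, read from left to right, is a [2+2] cycloaddition of two ketenes to a cyclobutane-1,3-dione. Note to self: keep the two ketenes apart by their substituents. The ethyl one is `CC[CH:7]=[C:4]=O`. C7 carries the ethyl group and one hydrogen and is double-bonded to C4. C4 is the carbonyl carbon, double-bonded to C7 on one side and to its oxygen on the other, with no hydrogen. The fluoro one is `O=[C:2]=[CH:6]F`. C6 carries the fluorine and one hydrogen and is double-bonded to C2. C2 is its carbonyl carbon, double-bonded to C6 and to its own oxygen, again with no hydrogen. Neither molecule has a formal charge as drawn. The pairing runs crosswise: each substituted carbon meets the carbonyl carbon of the other ketene. C7-C2 forms between the ethyl-bearing carbon and the carbonyl carbon of the fluoro ketene. C4-C6 forms between the carbonyl carbon of the ethyl ketene and the fluorine-bearing carbon. C7-C4 drops to a single bond, and C6-C2 drops to a single bond. Nothing breaks outright as drawn: two molecules go in, one comes out, and no atom leaves. The product `CC[C@H:7]1[C:4](=O)[C@H:6](F)[C:2]1=O` has a new four-membered carbon ring running C7, C4, C6, C2, with ketone carbons at C4 and C2; C7 bears the ethyl group and a hydrogen, C6 the fluorine and a hydrogen, and both are drawn as stereocentres. Gas phase, electronic energies, barriers from the separated molecules; the geometries come from B3LYP-D3(BJ)/def2-SVP. The barrier of this step: 8.8 kcal/mol at B3LYP/def2-SVP; 3.7 kcal/mol at B3LYP-D3(BJ)/def2-SVP; the move, -5.1 kcal/mol. Eight of ten of the 99 steps of its class computed alike show a move between -8.0 kcal/mol and -4.8 kcal/mol, with a median of -6.1 kcal/mol: this step lies inside that span. In eight of ten or more of these steps the class's median, added to the barrier at B3LYP/def2-SVP, gave the barrier at B3LYP-D3(BJ)/def2-SVP to within 1.9 kcal/mol: on a next step of the class computed alike allow for that much. For this step the sum is 2.7 kcal/mol and the barrier at B3LYP-D3(BJ)/def2-SVP 3.7 kcal/mol: 1.0 kcal/mol apart, within the allowance; without the median added the miss is 5.1 kcal/mol; this step is one of the 99 steps counted.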